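In `C[N+:8](=[CH2:3])[N-:2]C(=O)C(F)(F)F` the atoms in play run from the methylene carbon C3 through N8 to N2. N8 carries a methyl group and the formal positive charge, and a double bond joins it to C3. N2 carries the formal negative charge and a trifluoroacetyl group: the carbonyl carbon stands directly on N2, and the trifluoromethyl group stands on that carbonyl carbon. C3 carries two hydrogens. The partner `Cl[C:1]#[CH:5]` has a triple bond between C1 and C5, with the chlorine on C1 and a hydrogen on C5.

As drawn, from left to right, this step is a 1,3-dipolar cycloaddition of an azomethine imine to an alkyne.

The product `C[N:8]1[CH2:3][CH:5]=[C:1](Cl)[N:2]1C(=O)C(F)(F)F` holds a five-membered ring. Around that ring the atoms run N8, C3, C5, C1, N2, and N2 stays bonded to N8. Two bonds form: C3-C5 and N2-C1. The labels fix which end of the triple bond goes where: C5, with its hydrogen, joins the methylene carbon C3, and C1, with its chlorine, joins N2. C3-N8 drops to a single bond. The carbon-carbon link C5-C1, a triple bond in the partner, is drawn as a double bond in the ring. The methyl group, the chlorine and the trifluoroacetyl group all stay on the atoms that carry them at the start.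

Where on the path does the transition state lie? Unless something else is named, an energy here is an electronic energy at B3LYP-D3(BJ)/def2-SVP in the gas phase, and a barrier is counted from the complex of the two partners. The bond orders are of Wiberg's kind, in the IAO basis and the charges are IAO charges. The transition state lies at 26% of the stretch of the path in which the bonds change. Judged by how far the bond changes have come, the transition state is early. The gaps to look at there lie between C3 and C5 and between N2 and C1. At 26% of the stretch of the path in which the bonds change the electronic energy at B3LYP-D3(BJ)/def2-SVP in the gas phase is 13.9 kcal/mol above the complex of the two partners, with C3-C5 at 2.12 Å (bond order 0.36), N2-C1 at 2.57 Å (0.16).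

How high is this saddle point? The climb to it comes out as a 13.9 kcal/mol barrier in electronic energy above the complex of the two partners at B3LYP-D3(BJ)/def2-SVP in the gas phase. Beside it stands a 17.2 kcal/mol barrier in electronic energy above the complex of the two partners at ωB97M-V/def2-TZVP//B3LYP-D3(BJ)/def2-SVP in the gas phase.

Which of the two new bonds has come further at the transition state? At the transition state, C3-C5 is further along than N2-C1.

How many stages does the path have? The path has a single stage.

Do C3-C5 and N2-C1 change together across that stage, or one after the other? Along the path N2-C1 lags behind C3-C5. Each bond can be placed on the stretch by itself. C3-C5 is half changed at 33% of the stretch of the path in which the bonds change. N2-C1 is half changed at 64% of that stretch.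

What do the same two bonds look like near the close of the stretch, with the ring atoms all linked? At 97% of the stretch of the path in which the bonds change the electronic energy at B3LYP-D3(BJ)/def2-SVP in the gas phase is 38.8 kcal/mol below the complex of the two partners, with C3-C5 at 1.52 Å (bond order 1.00), N2-C1 at 1.51 Å (0.93). At 97% of that stretch the path is not yet at its end: the energy there lies 13.2 kcal/mol above the minimum at the product end of the path. The calculation gives a reaction energy of -52.0 kcal/mol in electronic energy between the minima at the two ends of the path at B3LYP-D3(BJ)/def2-SVP in the gas phase.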